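What has to be known to begin with is where the frontier orbitals of the two molecules lie, and the molecules need names for that: partner A is `[S-:3][N+:8]#[C:7]c1ccccc1`, which bears S3, C7 and N8, and partner B is `[CH2:5]=[CH:6]OC(C)=O`, which bears C5 and C6. The calculation places the HOMO of partner A at -5.7 eV at B3LYP-D3(BJ)/def2-SVP and the LUMO of partner A at -1.9 eV at B3LYP-D3(BJ)/def2-SVP. The other molecule has the HOMO of partner B at -7.0 eV at B3LYP-D3(BJ)/def2-SVP and the LUMO of partner B at -0.5 eV at B3LYP-D3(BJ)/def2-SVP. Which filled orbital lies nearer to which empty one? The gap from the HOMO of partner A to the LUMO of partner B at B3LYP-D3(BJ)/def2-SVP, 5.3 eV, is larger than the gap from the HOMO of partner B to the LUMO of partner A at B3LYP-D3(BJ)/def2-SVP, 5.0 eV.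

Orbital energies alone say nothing yet about the bonds, so the drawing comes next: `c1ccc([C:7]#[N+:8][S-:3])cc1.CC(=O)O[CH:6]=[CH2:5]>>CC(=O)O[C@@H:6]1[C:7](c2ccccc2)=[N:8][S:3][CH2:5]1`. The step drawn here, read from left to right, is a 1,3-dipolar cycloaddition of a nitrile sulfide to an alkene.

Two bonds form, C7-C6 and S3-C5, and the product holds a five-membered ring of C5, C6, C7, N8 and S3. C6-C5 drops to a single bond. C7-N8 is drawn triple on the left and double on the right. The ester group sits on C6 through its oxygen, the phenyl ring sits on C7, and C5 is a methylene end. That drawing leaves several things open. How long are the new bonds at the saddle point? Has one of them come further than the other? Which partner gives electrons? What does the bending cost?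

Lengths can be checked directly. The optimised saddle point has lengths of 2.25 Å for C7-C6 and 2.65 Å for S3-C5 at the transition state. Against these stand a C7-C6 distance of 1.53 Å at the product end of the path and an S3-C5 distance of 1.85 Å.

Distances leave open how far each bond has come, and a separate measure is needed. For that measure, bond orders are Wiberg bond orders in the IAO basis and charges are IAO charges, at B3LYP-D3(BJ)/def2-SVP. Here the bond order of C7-C6 at the transition state, 0.29, and that of S3-C5, 0.30, are about the same, and at the transition state, C7-C6 and S3-C5 are about equally far along. What of the two old multiple bonds at that point? They show a bond order of 2.10 for C7-N8 at the transition state and a bond order of 1.60 for C6-C5.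

Where, then, does the saddle point lie between the two ends? The two forming bonds have made 30% of their change in bond order on average, and the transition state is early. Is there any intermediate stage to account for? Along the path the bonds change in one stage.

Next comes the direction of electron flow, which the orbital gaps only raise as a question. Partner A has given up 0.03 e of charge at the transition state, and partner B has taken up 0.03 e of charge at the transition state. On S3, the path starts with a charge of -0.09 e on S3 at the reactant end of the path and reaches a charge of 0.07 e on S3 at the transition state.

Energies need a stated convention before any can be weighed: the level is ωB97M-V/def2-TZVP//B3LYP-D3(BJ)/def2-SVP in the gas phase, the energies are given in electronic energy and a barrier is counted from the complex of the two partners, unless something else is named. What does the bending cost, and what does the contact between the partners pay back? The 16.8 kcal/mol of electronic energy to distort partner A, the 7.4 kcal/mol of electronic energy to distort partner B and the electronic interaction energy of -18.1 kcal/mol between them add up to the barrier of 6.1 kcal/mol in electronic energy above the separated molecules at B3LYP-D3(BJ)/def2-SVP in the gas phase.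

How high is the climb from the complex? The calculation finds a barrier of 17.8 kcal/mol at ωB97M-V/def2-TZVP//B3LYP-D3(BJ)/def2-SVP in the gas phase, in electronic energy, above the complex of the two partners. Where does the step end? It closes with a reaction energy of -43.9 kcal/mol at ωB97M-V/def2-TZVP//B3LYP-D3(BJ)/def2-SVP in the gas phase, in electronic energy, between the minima at the two ends of the path.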